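The forecaster's first thought on seeing `CCC(=O)[N-:2][N+:4](C)=[CH2:1].COC(=O)[CH:6]=[CH2:3]>>CCC(=O)[N:2]1[N:4](C)[CH2:1][CH2:3][C@H:6]1C(=O)OC` was that the charged molecule on the left should give electrons and the alkene with the ester group should take them up.

The step drawn here, read from left to right, is a 1,3-dipolar cycloaddition of an azomethine imine to an alkene. Partner A is `[CH2:1]=[N+:4](C)[N-:2]C(=O)CC`, which bears C1, N2 and N4, and partner B is `[CH2:3]=[CH:6]C(=O)OC`, which bears C3 and C6.

What can be read from the drawing? C1 is joined to N4 by a double bond. N4 carries a methyl group and a positive charge. N2 carries a propanoyl group and a negative charge. C3 is the methylene end of the alkene, and C6 carries the ester group. C1-C3 and N2-C6 form, while C1-N4 and C3-C6 each drop to a single bond. The product as drawn holds a five-membered ring. The transition state of this path is endo, with the ester carbonyl group s-cis to the reacting C3-C6 double bond.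

Which ends should bond most readily? The forecaster mistakenly reasoned that C1 would carry the largest donor coefficient, which in an azomethine imine lies on the end nitrogen, here N2. It thought that the charge on N2 would spread into the propanoyl carbonyl, which would make N2 less nucleophilic. The unsubstituted end C3 was expected to be the better electrophilic end. The forecaster concluded that N2-C6 would be distinctly longer than C1-C3 at the transition state.

How high should the climb be? The forecaster argued that the dipole would be a stabilised one. It reasoned that acylation of N2 would raise the cost of bringing that atom to bond. It expected the alkene to be activated by its ester group. The forecaster concluded with one figure for the barrier.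

Where on the path should the transition state stand? The forecaster reasoned that the step would be strongly exothermic. It concluded that the transition state should lie early, with both forming bonds long.

Now to the calculation, and to the path itself. Here the path runs in one stage, through a saddle point with a single imaginary frequency of 320i cm-1. In that motion, C1-C3 makes up 86% of the stretching of the two forming bonds in the imaginary mode, and N2-C6 makes up 14% of the stretching of the two forming bonds in the imaginary mode.

What of the carbon-carbon contact? For this bond the calculation has C1-C3 at 1.54 Å at the product end of the path and C1-C3 at 2.11 Å at the transition state. The forecast of 2.15 Å for C1-C3 turned out 0.04 Å too long, which counts as a hit.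

The nitrogen side is the next question. There the optimised structures have N2-C6 at 1.47 Å at the product end of the path and N2-C6 at 2.41 Å at the transition state. The forecast of 2.50 Å for N2-C6 turned out 0.09 Å too long, which counts as a hit.

How far have the bonds come? By bond order is meant the Wiberg bond order in the IAO basis, by charge the IAO charge, at B3LYP-D3(BJ)/def2-SVP. The saddle point has a bond order of 0.41 for C1-C3 at the transition state and a bond order of 0.22 for N2-C6. Beside them stand a bond order of 1.37 for C1-N4 and a bond order of 1.51 for C3-C6. C1-C3 has covered 41% of the way to its product bond order, and N2-C6 has covered 22% of the way to its product bond order. On average the two forming bonds stand at 31% of their change in bond order. The blind forecast that the transition state would be early holds: the transition state is early.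

Which way does charge move between the molecules? Partner A has given up 0.08 e of charge at the transition state, and partner B has taken up 0.08 e of charge at the transition state. And the frontier orbitals? The gap from the HOMO of partner A to the LUMO of partner B at B3LYP-D3(BJ)/def2-SVP, 4.6 eV, is smaller than the gap from the HOMO of partner B to the LUMO of partner A at B3LYP-D3(BJ)/def2-SVP, 5.8 eV.

That leaves the energies. The level is ωB97M-V/def2-TZVP//B3LYP-D3(BJ)/def2-SVP in the gas phase, the energies are given in electronic energy and a barrier is counted from the separated molecules, unless something else is named.

What does reshaping each molecule cost? Partner A needs 14.7 kcal/mol of electronic energy to distort partner A into its transition-state shape at B3LYP-D3(BJ)/def2-SVP in the gas phase. Partner B needs 6.8 kcal/mol of electronic energy to distort partner B into its transition-state shape at B3LYP-D3(BJ)/def2-SVP in the gas phase. Against these stands an electronic interaction energy of -21.8 kcal/mol between the two distorted partners at the transition state at B3LYP-D3(BJ)/def2-SVP in the gas phase.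

What of the step as a whole? The calculation has a reaction energy of -49.7 kcal/mol between the separate, relaxed molecules of the two sides, in electronic energy at ωB97M-V/def2-TZVP//B3LYP-D3(BJ)/def2-SVP in the gas phase.

The last question is the height of the saddle point. A second functional and basis set give a barrier of 3.1 kcal/mol above the separated molecules, in electronic energy at ωB97X-D/def2-SVP//B3LYP-D3(BJ)/def2-SVP in the gas phase. The climb itself comes out as a barrier of 7.7 kcal/mol above the separated molecules, in electronic energy at ωB97M-V/def2-TZVP//B3LYP-D3(BJ)/def2-SVP in the gas phase. The blind forecast of 11.0 kcal/mol for the barrier in electronic energy above the separated molecules at ωB97M-V/def2-TZVP//B3LYP-D3(BJ)/def2-SVP in the gas phase turned out 3.3 kcal/mol too high.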